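Which bonds, named by their atom labels, have to be made and which broken in `o1[cH:2][cH:1][cH:9][cH:6]1.C1CC1[C:5](C1CC1)=[S:7]>>C1CC1[C:5]1(C2CC2)[C@H:2]2O[C@H:6]([CH:9]=[CH:1]2)[S:7]1`? The step drawn here, read from left to right, is a hetero-Diels-Alder reaction of a diene with a thiocarbonyl compound. The diene is furan, a five-membered ring of one oxygen and four carbons. C2 and C6 are the two carbons bonded to the oxygen, each with one hydrogen; C1 is joined to C2, C9 is joined to C6, and C1 and C9 are joined to each other. The other partner is a thioketone: C5 carries two cyclopropyl groups and a double bond to S7, and S7 carries nothing else. Two bonds form, C2-C5 and C6-S7, and none breaks as drawn. C5-S7 drops to a single bond. C2-C1 and C9-C6 each drop to a single bond, and C1-C9 rises to a double bond. The product has a new six-membered ring of C2, C1, C9, C6, S7 and C5, bridged across C2 and C6 by the furan oxygen. C2 now bears C5 and C6 bears S7, each keeping its hydrogen, and C5 keeps both cyclopropyl groups. Electronic energies in the gas phase, barriers from the separated molecules; both levels on geometries from B3LYP-D3(BJ)/def2-SVP. This step's barrier is 13.8 kcal/mol at B3LYP-D3(BJ)/def2-SVP and 16.4 kcal/mol at ωB97M-V/def2-TZVP: it moves by +2.6 kcal/mol. The median move among 148 steps of its class computed alike is +6.1 kcal/mol; eight of ten moves range from +3.9 kcal/mol to +7.2 kcal/mol: this step lies under the lower end of that span. On a next step computed alike the B3LYP-D3(BJ)/def2-SVP barrier and the class's median together estimate the barrier that ωB97M-V/def2-TZVP would give, allowance 2.2 kcal/mol: the sum lay that near in eight of ten or more of the steps counted. The bare distance between this step's two barriers is 2.6 kcal/mol; the sum comes to 19.9 kcal/mol with the median, 3.5 kcal/mol away: outside the allowance; on this step the median added makes the miss larger, not smaller. This step does not belong to the 148 steps counted.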